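The question is which bonds change in the step `c1(ccc(Cl)cc1)-c1cc(-c2c([nH]c3c2cc(cc3)C)-c2ccccc2)c2[c:9](=[O:4])[nH:3]cnc2n1.C[OH:6]>>[n:3]1[c:9](c2c(nc(cc2-c2c(-c3ccccc3)[nH]c3ccc(C)cc23)-c2ccc(cc2)Cl)nc1)[OH:4].C[OH:6]`, what its transition state looks like and how high its barrier is.

O4-H6 and H3-O6 have to form; N3-H3 and H6-O6 have to break. In kind, the step is a proton shift from a nitrogen to the oxygen of the carbonyl group beside it, with methanol carrying the proton.

Now the structures. N3 is a ring nitrogen that carries H3, and it is bonded to C9 and to a ring carbon bearing one hydrogen. C9 carries O4 as its carbonyl oxygen, so N3 and O4 stand on the same carbon. The ring that holds them has six members and is fused to a second six-membered ring with one nitrogen. That second ring carries a phenyl group with a chlorine atom on it, and an indole unit that bears a phenyl group and a methyl group. The carbon holding the indole unit is bonded to the fusion carbon next to C9. In the methanol, O6 carries H6 and a methyl group. In the drawn products O6 carries the former H3, O4 carries the former H6, and N3 carries no hydrogen. O6 thus gives up one hydrogen and takes up another.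

What is open? How long are these bonds at the saddle point, what bond orders do they have there, and what does the step cost?

The reactants have N3-H3 at 1.02 Å in the path's first minimum and H6-O6 at 0.97 Å at the reactant end. At the transition state these bonds show an N3-H3 separation of 1.33 Å at the saddle point and H6-O6 at 1.18 Å in the transition state. Which of the forming bonds is the longer there? O4-H6 in the transition structure, 1.25 Å, is longer than H3-O6, 1.18 Å. In the products the computation returns O4-H6 of length 0.99 Å at the product end and H3-O6 at 0.98 Å in the path's last minimum.

Wiberg bond orders come from GFN2-xTB. What bond orders does each moving hydrogen have to its neighbours at the saddle point? Around H3 stand a bond order of 0.37 for N3-H3 at the transition state and a bond order of 0.50 for H3-O6. Around H6 stand a bond order of 0.46 for H6-O6 and a bond order of 0.37 for O4-H6. The carbonyl carbon shows a bond order of 1.39 for C9-O4.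

What does the step cost? Barriers are counted from the complex of both partners, in gas-phase electronic energy. Both geometries and energies were produced by OrbMol v2, a neural network potential. The potential was built to copy ωB97M-V with def2-TZVPD. A small network taught on like steps at the potential's target DFT level adjusted the electronic energies and left the geometries unchanged. The step has a 16.4 kcal/mol barrier. Where do the products lie? For the step as a whole, the calculation yields an energy of reaction of 5.2 kcal/mol, from one end of the path to the other, the products lying together as one complex. The start is one located arrangement of the partners, in one conformer, which need not be the lowest. The electronic energies hold no zero-point energy, and a hydrogen moves in this step.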